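`Br[C:5]#[N+:6][O-:3].C[C:1]1=[CH:7]CCCC1=O>>C[C@@:1]12C(=O)CCC[C@@H:7]1[O:3][N:6]=[C:5]2Br`

`Br[C:5]#[N+:6][O-:3].O=C1CCC[CH:7]=[C:1]1F>>O=C1CCC[C@H:7]2[O:3][N:6]=[C:5](Br)[C@@:1]12F`

The two reactions shown share their class: either one, taken from left to right as drawn, is a 1,3-dipolar cycloaddition of a nitrile oxide to an alkene.

Same in both: the left-hand side holds the nitrile oxide `Br[C:5]#[N+:6][O-:3]`, with bromine on C5, N6 in the middle and O3 at the end, plus a six-membered ring ketone whose ring double bond is C1-C7. The ketone carbon is bonded directly to C1. For the methyl member that second molecule is `C[C:1]1=[CH:7]CCCC1=O`, and for the fluoro member it is `O=C1CCC[CH:7]=[C:1]1F`.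

Each right-hand side is one molecule: `C[C@@:1]12C(=O)CCC[C@@H:7]1[O:3][N:6]=[C:5]2Br` for the methyl member, `O=C1CCC[C@H:7]2[O:3][N:6]=[C:5](Br)[C@@:1]12F` for the fluoro member. Two bonds are new in both, C5-C1 and O3-C7. They close a five-membered ring of C1, C5, N6, O3 and C7, which shares C1-C7 with the six-membered ring. Gone from the drawing are the C1-C7 double bond and the C5-N6 triple bond: C1-C7 drops to a single bond, C5-N6 to a double bond. No pair of atoms comes apart. The formal charges on N6 and O3 are gone as well.

The one changed group sits on C1: a methyl group in the methyl member, a fluorine atom in the fluoro member. That holds on both sides, so the group stands directly on an atom whose bonds change, on the left as an alkene substituent, on the right on the ring-fusion carbon bonded to C5.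

The same structures, those optimised at B3LYP-D3(BJ)/def2-SVP, are used at both levels; two reaction energies within 1.0 kcal/mol of each other are too close to call; otherwise the more negative one is named as the lower; either member's reaction energy is a difference between the separate, relaxed molecules of the two sides: right-hand side less left-hand side; gas phase and electronic energy are common to the four reaction energies.

The methyl member's reaction energy at B3LYP-D3(BJ)/def2-SVP amounts to -45.4 kcal/mol, the fluoro member's to -44.1 kcal/mol; the difference comes to 1.3 kcal/mol, and the lower value belongs to the methyl member.

The reaction energies at B3LYP-D3(BJ)/def2-TZVP are -41.4 kcal/mol (the methyl member) and -40.5 kcal/mol (the fluoro member); with a difference of 0.9 kcal/mol no lower member is named.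

Subtracting the methyl member's reaction energy from the fluoro member's gives the energy of a formal exchange: the fluoro member's reaction forwards, the methyl member's backwards.

Between B3LYP-D3(BJ)/def2-SVP and B3LYP-D3(BJ)/def2-TZVP the shifts in reaction energy are +4.0 kcal/mol for the methyl member, +3.6 kcal/mol for the fluoro member; the difference was +1.3 kcal/mol and becomes +0.9 kcal/mol: a change of 0.4 kcal/mol.

The count for this class covers 865 pairs built from 961 reactions: a reaction energy shifts by 4.4 kcal/mol in the median, a difference by 0.5 kcal/mol (sizes only); eight in ten differences change by 0.9 kcal/mol at most; ranking is possible at B3LYP-D3(BJ)/def2-SVP for 624 pairs: at B3LYP-D3(BJ)/def2-TZVP the ranking comes out the same in 541, opposite in none, too close to call in 83; that count includes this pair.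

If a further pair from the class is to be judged, take the difference at B3LYP-D3(BJ)/def2-TZVP to be its value at B3LYP-D3(BJ)/def2-SVP: within 0.9 kcal/mol of that value eight times out of ten; the lower member stays the lower in 541 of 624 pairs that can be ranked; for a single reaction energy the median shift is 4.4 kcal/mol, two times the difference's 0.5 kcal/mol or more; the counts compare one setting with the other and give no verdict on either level.

For this pair the rule is off by 0.4 kcal/mol, a miss within the 0.9 kcal/mol that covers eight pairs in ten; at B3LYP-D3(BJ)/def2-SVP the lower reaction energy belongs to the methyl member; at B3LYP-D3(BJ)/def2-TZVP the call is too close.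

How often such an estimate holds was counted on some computed cases of the class; for further cases it may hold less often.

With the geometries unchanged, a better level, ωB97M-V/def2-TZVP, gives reaction energies of -53.4 kcal/mol for the methyl member and -52.3 kcal/mol for the fluoro member.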